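What sits on the reacting atoms? In `C[N-:8][N+:1]#[C:7]c1ccc(F)cc1` the terminus N8 bears a methyl group and the negative formal charge, N1 bears the positive one, and C7 bears the fluorophenyl ring. In `Cl[C:5]#[CH:3]` C5 bears the chlorine and C3 a hydrogen.

Which bonds must change? C7-C5 forms and N8-C3 forms, and a five-membered ring results, `Cn1cc(Cl)c(-c2ccc(F)cc2)n1`.

How high should the climb be? The forecaster reasoned that this dipole would need only slight bending to reach the alkyne. It thought that chlorine would speed the addition somewhat. The forecaster judged that pairing the chlorinated carbon with the aryl-bearing terminus would be the electronically unnatural match. It reasoned that the aryl ring would be partly decoupled from the dipole on the way up, at some cost.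

How much energy should be released? The forecaster argued that two pi bonds would be traded for two sigma bonds and a stabilised ring, and that a charge-separated dipole would be consumed.

A convention comes before any value: unless something else is named, an energy here is an electronic energy at ωB97M-V/def2-TZVP on geometries from B3LYP-D3(BJ)/def2-SVP in the gas phase, and a barrier is counted from the separated molecules.

For the saddle point the calculation finds a 7.2 kcal/mol barrier in electronic energy above the separated molecules at ωB97M-V/def2-TZVP//B3LYP-D3(BJ)/def2-SVP in the gas phase. On this height, the blind forecast of 13.0 kcal/mol for the barrier in electronic energy above the separated molecules at ωB97M-V/def2-TZVP//B3LYP-D3(BJ)/def2-SVP in the gas phase was 5.8 kcal/mol too high. The blind forecast of -84.0 kcal/mol for the reaction energy in electronic energy between the separate, relaxed molecules of the two sides at ωB97M-V/def2-TZVP//B3LYP-D3(BJ)/def2-SVP in the gas phase was 34.2 kcal/mol too high.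

What happens from one kind of energy to the next? With vibrations at their lowest level included, going from electronic energy to electronic energy with zero-point energy at B3LYP-D3(BJ)/def2-SVP in the gas phase moves the barrier, counted from the separated molecules, by 0.6 kcal/mol, which counts as about the same. For the thermal step, going from electronic energy to enthalpy at B3LYP-D3(BJ)/def2-SVP in the gas phase moves the barrier, counted from the separated molecules, by 0.1 kcal/mol, which counts as about the same.

The free energy of activation is the free energy of the saddle point minus that of the starting molecules, with thermal and entropic terms included at a chosen standard state.

In that kind of energy, going from electronic energy to free energy (harmonic, 1 atm) at B3LYP-D3(BJ)/def2-SVP in the gas phase raises the barrier, counted from the separated molecules, by 11.8 kcal/mol. The same saddle point then has a 19.0 kcal/mol barrier in free energy (harmonic, 1 atm) above the separated molecules at ωB97M-V/def2-TZVP//B3LYP-D3(BJ)/def2-SVP in the gas phase. With the other treatment of the low modes it has a 19.3 kcal/mol barrier in free energy (low modes after Grimme, 1 atm) above the separated molecules at ωB97M-V/def2-TZVP//B3LYP-D3(BJ)/def2-SVP in the gas phase. The other standard state yields a 17.1 kcal/mol barrier in free energy (harmonic, 1 M) above the separated molecules at ωB97M-V/def2-TZVP//B3LYP-D3(BJ)/def2-SVP in the gas phase.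

What do other levels say of the same geometries? Side by side, with the saddle point and the minima on both sides kept as optimised at B3LYP-D3(BJ)/def2-SVP, the barrier in electronic energy above the separated molecules in the gas phase comes to 3.5 kcal/mol at B3LYP-D3(BJ)/def2-SVP, 5.6 kcal/mol at M06-2X/6-31G(d), 8.9 kcal/mol at M06-2X/def2-TZVP, 5.7 kcal/mol at PBE0-D3(BJ)/def2-TZVP and 7.2 kcal/mol at ωB97M-V/def2-TZVP.

What does a surrounding medium do? In the first acetonitrile model, going from the gas phase to a conductor-like polarizable continuum model of acetonitrile at B3LYP-D3(BJ)/def2-SVP, in electronic energy, raises the barrier, counted from the separated molecules, by 1.2 kcal/mol. In the second, going from the gas phase to the SMD (solvation model based on density) continuum model of acetonitrile at B3LYP-D3(BJ)/def2-SVP, in electronic energy, moves the barrier, counted from the separated molecules, by 0.5 kcal/mol, which counts as about the same. For toluene, going from the gas phase to the SMD (solvation model based on density) continuum model of toluene at B3LYP-D3(BJ)/def2-SVP, in electronic energy, moves the barrier, counted from the separated molecules, by 0.4 kcal/mol, which counts as about the same.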